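`[CH2:3]=[N+:6]=[N-:7].CN(c1ccccc1)[C:4]#[N:9]>>CN(c1ccccc1)[C:4]1=[N:9][N:7]=[N:6][CH2:3]1`

`C[CH:3]=[N+:6]=[N-:7].CN(c1ccccc1)[C:4]#[N:9]>>CN(c1ccccc1)[C:4]1=[N:9][N:7]=[N:6][C@H:3]1C`

Read from left to right, both reactions drawn here are of one class: each is a 1,3-dipolar cycloaddition of a diazo compound to a cyano group.

Same in both: the partner with the cyano group. C4 is triple-bonded to N9 and single-bonded to an amine nitrogen that also carries a methyl group and a phenyl ring. Same too: the diazo unit, a chain of C3, N6 and N7 with double bonds along it, a formal plus on N6 and a formal minus on N7. In the hydrogen member and the methyl member alike, the ends of this chain join the two ends of the cyano group: C3-C4 forms and N7-N9 forms, and no bond is drawn as breaking. C3-N6 drops to a single bond. C4-N9 is drawn triple on the left and double on the right.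

The one changed group sits on C3. In the hydrogen member C3 carries two hydrogens; in the methyl member it carries one hydrogen and one methyl group. So the varied group stands directly on an atom that gains a bond. Each product is a five-membered ring of C3, N6, N7, N9 and C4, with the amine nitrogen still on C4. C3 is the ring's saturated carbon, and in the methyl member's product it is a stereocentre, drawn as one configuration.

The geometries come from the gas phase for both media; which barrier is the lower is said only for gaps over 1.0 kcal/mol; the numbers compared are electronic energies at B3LYP-D3(BJ)/def2-SVP; both members' barriers are counted from the separated molecules.

The hydrogen member's barrier stands at 19.2 kcal/mol and the methyl member's at 16.1 kcal/mol in the gas phase; the methyl member's is the lower by 3.1 kcal/mol.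

In a conductor-like polarizable continuum model of acetonitrile the barrier is 19.3 kcal/mol for the hydrogen member and 16.3 kcal/mol for the methyl member: the two lie 3.0 kcal/mol apart, and the methyl member has the lower barrier.

Between the gas phase and the conductor-like model of acetonitrile the two barriers move by +0.1 kcal/mol (the hydrogen member) and +0.2 kcal/mol (the methyl member); the methyl member's barrier less the hydrogen member's makes a gap of -3.1 kcal/mol before the change and of -3.0 kcal/mol after, a move of 0.1 kcal/mol.

Among 32 counted pairs that 31 reactions of the class form, a gap moves by 1.0 kcal/mol in the median where a barrier moves by 0.9 kcal/mol (sizes alone), and by 2.3 kcal/mol or less in eight pairs of ten; among the 23 pairs with a called gap in the gas phase the order is the same in the conductor-like model of acetonitrile for 20, the other way round for none and too close to call for 3; this pair is among those counted.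

Where a further pair of the class comes in, take the gap in the gas phase as the estimate of the gap in the conductor-like model of acetonitrile, usually to within 2.3 kcal/mol; a single barrier moves no further here than a gap: 0.9 kcal/mol in the median against 1.0 kcal/mol; what is counted is what the change of medium does to a pair's gap, not the error of the continuum model.

With 0.1 kcal/mol, the move of this pair's gap lies within the allowance of 2.3 kcal/mol; and the order stands: the lower barrier is the methyl member's in the gas phase and in the conductor-like model of acetonitrile.

How often such an estimate holds was counted on some computed cases of the class; for further cases it may hold less often.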